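As drawn, the reactant `N[C:1]1([OH:9])C(N[C:8](O)=[O:2])C[CH2:7]1` is a four-membered carbon ring. C1 is one of its corners and carries an amino group and the hydroxyl group made of O9 and H9. C7 is the ring methylene joined to C1. The other ring neighbour of C1 bears a nitrogen, and that nitrogen is attached to C8, the carbon of a carbamic acid group whose carbonyl oxygen is O2. In the product `N[C:1](C1C[CH2:7][C:8](O)([OH:2])N1)=[O:9]` a five-membered ring holds C7, C8 and that nitrogen, while C1 stands outside it as the carbon of a primary amide. Reading one structure against the other, C7-C1 breaks and C8-C7 forms, O9-H9 breaks and O2-H9 forms. C1-O9 rises to a double bond and C8-O2 drops to a single bond. The reacting atoms C1, O9, H9, O2, C8 and C7 make up a ring of six atoms at the transition state.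

A forecaster who saw only these structures reasoned that opening the small ring and gaining an amide should help the step along. It reasoned also that cutting a carbon-carbon bond with so little push from the amino group would be hard, and on that ground it guessed its barrier, though it was probably mistaken to think the push small, since a free amino group on C1 is a good lone-pair donor. The forecaster thought that the heavy atoms would have to move ahead of the proton, since O2 should become basic enough only once the carbon skeleton had reorganised. The saddle point was therefore expected to come late. The proton transfer was expected to make up a second, separate stage behind it, and within that stage the two bonds to H9 were expected to change together.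

Two conventions are needed to follow the path: barriers are counted from the minimum at the reactant end of the path; unless something else is named they are given in electronic energy, in the gas phase, at B3LYP-D3(BJ)/def2-SVP, and by bond order is meant the Wiberg bond order in the IAO basis.

The place to look on the way up is the carbon-carbon bond at C1 and the position of H9 between its two oxygens: at 49% of the stretch of the path in which the bonds change the electronic energy at B3LYP-D3(BJ)/def2-SVP in the gas phase is 53.8 kcal/mol above the minimum at the reactant end of the path, with C8-C7 at 2.64 Å (bond order 0.08), O2-H9 at 1.44 Å (0.22), C7-C1 at 2.32 Å (0.47), O9-H9 at 1.03 Å (0.63). As to where the saddle point falls, the transition state comes at 58% of the stretch of the path in which the bonds change. Its height comes out as a 57.9 kcal/mol barrier in electronic energy above the minimum at the reactant end of the path at B3LYP-D3(BJ)/def2-SVP in the gas phase. A single-point treatment on the same geometry yields a 64.7 kcal/mol barrier in electronic energy above the minimum at the reactant end of the path at ωB97M-V/def2-TZVP//B3LYP-D3(BJ)/def2-SVP in the gas phase. On the height of the climb, the blind forecast of 37.0 kcal/mol for the barrier in electronic energy above the minimum at the reactant end of the path at B3LYP-D3(BJ)/def2-SVP in the gas phase lies 20.9 kcal/mol under the calculated value. The blind forecast that the transition state would be late does not hold: judged by how far the bond changes have come, the transition state is central.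

What remains to be asked at the saddle point is how the four bonds compare. For the two carbon-carbon bonds, C7-C1 is further along than C8-C7 at the transition state. For the two bonds to H9, at the transition state, O9-H9 and O2-H9 are about equally far along.

Beyond the saddle point the things to watch are the oxygen on whose side H9 now stands and the distance between C8 and C7: at 75% of the stretch of the path in which the bonds change the electronic energy at B3LYP-D3(BJ)/def2-SVP in the gas phase is 39.2 kcal/mol above the minimum at the reactant end of the path, with C8-C7 at 2.26 Å (bond order 0.61), O2-H9 at 1.00 Å (0.68), C7-C1 at 2.64 Å (0.02), O9-H9 at 1.50 Å (0.18). Regarding the proton's two bonds over the whole path, the blind forecast that the two bonds would change together along the path holds: along the path O9-H9 and O2-H9 change together. With respect to the number of stages, the forecast that the path would run in two stages does not hold: the path has a single stage.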